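A: Take `O=[C:6]1[CH:9]=[C:1](c2ccncc2)[C@@H:2]1Cl>>O=[C:6]=[CH:9]/[C:1](c1ccncc1)=[CH:2]\Cl` and read the left side. C2 carries the chlorine and one hydrogen, C1 carries the pyridyl ring, C6 carries the carbonyl oxygen, and C9 carries one hydrogen. The reactant as drawn holds a four-membered ring with the carbonyl group inside it.

B: Which bonds have to change to reach the right side?

A: C6-C2 breaks. C6-C9 rises to a double bond, C1-C2 rises to a double bond, and C9-C1 drops to a single bond.

B: The step drawn here, read from left to right, is an electrocyclic ring opening of a cyclobutenone to a vinylketene.

A: Agreed, that is the step we follow.

B: What would one expect from the structures alone?

A: The forecaster reasoned that the pyridyl ring on C1 would conjugate with the developing system and lower the energy of the transition state. It reasoned that a lone pair of the chlorine would stabilise the electron deficiency developing at C2 during the cleavage. The forecaster expected further help from the ketene forming directly.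

B: And the geometry at the saddle point?

A: The forecaster pictured the breaking bond stretched with the new pi system not yet planar. It concluded that the geometry would sit midway between ring and open chain, a central transition state.

B: And the course of the path?

A: The forecaster assumed that the cleavage and the twisting of the termini would pass through a single saddle with no intermediate. It inferred that the path should run in one stage.

B: Then let us walk the path from the reactant end. What do the energies and bond orders refer to?

A: Unless something else is named, an energy here is an electronic energy at B3LYP-D3(BJ)/def2-SVP in the gas phase, and a barrier is counted from the minimum at the reactant end of the path. The bond orders are of Wiberg's kind, in the IAO basis and the charges are IAO charges.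

B: Watch C6-C2 on the climb.

A: 25% into the stretch of the path in which the bonds change, the electronic energy at B3LYP-D3(BJ)/def2-SVP in the gas phase stands at 22.8 kcal/mol above the minimum at the reactant end of the path; C6-C2 is 1.87 Å long (bond order 0.71).

B: Where does the transition state lie?

A: The transition state lies at 57% of the stretch of the path in which the bonds change. The blind forecast that the transition state would be central does not hold: judged by how far the bond changes have come, the transition state is late.

B: And C6-C2 at that saddle point?

A: 57% into the stretch of the path in which the bonds change, the electronic energy at B3LYP-D3(BJ)/def2-SVP in the gas phase stands at 32.4 kcal/mol above the minimum at the reactant end of the path; C6-C2 is 2.15 Å long (bond order 0.39). The point at 57% of that stretch is not the path's end: its energy stands 34.8 kcal/mol above the minimum at the product end of the path. The calculation gives a reaction energy of -2.4 kcal/mol in electronic energy between the minima at the two ends of the path at B3LYP-D3(BJ)/def2-SVP in the gas phase.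

B: How high is the barrier?

A: The path has a barrier in electronic energy above the minimum at the reactant end of the path at B3LYP-D3(BJ)/def2-SVP in the gas phase that comes to 32.4 kcal/mol. Beside it stands a barrier in electronic energy above the minimum at the reactant end of the path at ωB97M-V/def2-TZVP//B3LYP-D3(BJ)/def2-SVP in the gas phase that comes to 34.5 kcal/mol. The blind forecast of 27.0 kcal/mol for the barrier in electronic energy above the minimum at the reactant end of the path at B3LYP-D3(BJ)/def2-SVP in the gas phase came out 5.4 kcal/mol too low.

B: How many stages does the path have?

A: The blind forecast that the path would run in one stage holds: the path has a single stage.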